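Start with the drawings. In `CC(C)/[CH:1]=[S+:5]/[O-:8]` the isopropyl group sits on C1, which also carries one hydrogen and a double bond to S5. S5 bears the formal plus charge, and O8, bonded to S5, bears the formal minus charge. In `Brc1ccc([C:9]#[CH:4])cc1` the bromophenyl group sits on C9, and C4, at the other end of the triple bond, carries a hydrogen. C1 and O8 are the two ends of the three-atom unit, and C4 and C9 are the two ends of the triple bond. That leaves two ways of joining them.

On the substituted carbon at oxygen path, C1-C4 and O8-C9 form. As labelled, this is `CC(C)/[CH:1]=[S+:5]/[O-:8].Brc1ccc([C:9]#[CH:4])cc1>>CC(C)[C@H:1]1[S:5][O:8][C:9](c2ccc(Br)cc2)=[CH:4]1`. The product is `CC(C)[C@@H:1]1[CH:4]=[C:9](c2ccc(Br)cc2)[O:8][S:5]1`, where the ring carbon with the bromophenyl group is bonded to O8 and the isopropyl-bearing C1 is bonded to C4, the ring carbon with the hydrogen.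

On the substituted carbon at carbon path, C1-C9 and O8-C4 form, and the product is `CC(C)[C@@H:1]1[S:5][O:8][CH:4]=[C:9]1c1ccc(Br)cc1`. Here the bromophenyl and isopropyl groups stand on neighbouring ring atoms, and O8 is bonded to C4.

Each product has a five-membered ring of one sulfur, one oxygen and three carbons. In both, C1-S5 drops to a single bond and the triple bond between C4 and C9 becomes a double bond. Two bonds form on each path, and at each transition state the reacting atoms form a ring of five atoms.

Open questions for later me: how high is each barrier? Does one orientation stand clear of the other? Do the two new bonds of a path keep pace with each other? Where does the charge go on the reacting atoms?

Now the transition states. A note on conventions: the bond orders are of Wiberg's kind, in the IAO basis and the charges are IAO charges, at B3LYP-D3(BJ)/def2-SVP. Where on each path does the saddle point stand? The transition state is early in both paths. Setting the two structures next to each other, the two paths are about the same in the mean share of their change in bond order that the two forming bonds have made and the charge on C1, all at the transition state. The differences come further down.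

On to the heights. Energies are given in electronic energy at ωB97M-V/def2-TZVP//B3LYP-D3(BJ)/def2-SVP in the gas phase, unless something else is named, and a barrier is counted from the separated molecules. For this pair of paths, the barrier in electronic energy above the separated molecules at ωB97M-V/def2-TZVP//B3LYP-D3(BJ)/def2-SVP in the gas phase on the substituted carbon at oxygen path, 20.8 kcal/mol, and that on the substituted carbon at carbon path, 21.1 kcal/mol, are about the same. Written as a gap, the barrier in electronic energy above the separated molecules at ωB97M-V/def2-TZVP//B3LYP-D3(BJ)/def2-SVP in the gas phase of the substituted carbon at carbon path and that of the substituted carbon at oxygen path lie 0.3 kcal/mol apart, which counts as about the same. And the verdict for these notes: the substituted carbon at oxygen path and the substituted carbon at carbon path lie too close to name a winner.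

What about the two rings as end points? The reaction energy in electronic energy between the separate, relaxed molecules of the two sides at ωB97M-V/def2-TZVP//B3LYP-D3(BJ)/def2-SVP in the gas phase on the substituted carbon at carbon path, -52.5 kcal/mol, is higher than that on the substituted carbon at oxygen path, -54.3 kcal/mol.

Then what sets the two saddle points apart, one question at a time. Do the two new bonds of a path keep pace? The measure here is the synchronicity, and the synchronicity at the transition state of the substituted carbon at carbon path, 0.86, is larger than that at the transition state of the substituted carbon at oxygen path, 0.57. For the path with the aryl carbon going to oxygen, the two bonds can be ranked: at the transition state of the substituted carbon at oxygen path, C1-C4 is further along than O8-C9.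

Next, the atom that carries the formal minus charge in the drawing: the charge on O8 at the transition state of the substituted carbon at carbon path, -0.66 e, is more positive than that at the transition state of the substituted carbon at oxygen path, -0.75 e. The two carbons of the triple bond come after that. The calculation has a charge of -0.23 e on C4 at the transition state of the substituted carbon at oxygen path beside a charge of 0.03 e on C9. On the other path stand a charge of -0.10 e on C9 at the transition state of the substituted carbon at carbon path and a charge of -0.09 e on C4.

A second pair of barriers belongs in these notes: the barrier in electronic energy above the separated molecules at B3LYP-D3(BJ)/def2-SVP in the gas phase on the substituted carbon at oxygen path, 9.7 kcal/mol, and that on the substituted carbon at carbon path, 9.6 kcal/mol, are about the same.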